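Student: When someone quotes the barrier of this cycloaddition, which number do they mean?

Tutor: Let us look at the molecules before any number. The azide `CC[N:2]=[N+:5]=[N-:8]` carries an ethyl group on N2, and N8 is its free end. In the enal `CC/[CH:4]=[CH:7]/C=O` an ethyl group sits on C4, and C7 bears the formyl group. In the product `CC[N:2]1[N:5]=[N:8][C@@H:4](CC)[C@@H:7]1C=O` the bonds N2-C7 and N8-C4 are new bonds, and C7-C4 and N2-N5 drop to single bonds. The reacting atoms form a ring of five atoms at the transition state, with the formyl group s-trans to the reacting C7-C4 double bond.

A forecaster who saw only the structures reasoned that the azide must bend and the alkene must pyramidalize on the way up. It reasoned that the formyl group would help the addition only in part, and that the ethyl group on the alkene would take some of that help back. For the reaction energy, the forecaster argued that two new sigma bonds bought with two pi bonds should release energy, and that the lost conjugation of the carbonyl group with the alkene should temper the release.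

Now we need a convention: the level is ωB97M-V/def2-TZVP//B3LYP-D3(BJ)/def2-SVP in the gas phase and the energies are given in electronic energy, unless something else is named; a barrier is counted from the separated molecules. For the saddle point the calculation gives a barrier in electronic energy above the separated molecules at ωB97M-V/def2-TZVP//B3LYP-D3(BJ)/def2-SVP in the gas phase that comes to 18.8 kcal/mol. On the height of that climb, the blind forecast of 20.0 kcal/mol for the barrier in electronic energy above the separated molecules at ωB97M-V/def2-TZVP//B3LYP-D3(BJ)/def2-SVP in the gas phase lies 1.2 kcal/mol over the calculated value and counts as a hit. The product side comes out with a -28.3 kcal/mol reaction energy in electronic energy between the separate, relaxed molecules of the two sides at ωB97M-V/def2-TZVP//B3LYP-D3(BJ)/def2-SVP in the gas phase. The blind forecast of -28.0 kcal/mol for the reaction energy in electronic energy between the separate, relaxed molecules of the two sides at ωB97M-V/def2-TZVP//B3LYP-D3(BJ)/def2-SVP in the gas phase lies 0.3 kcal/mol over the calculated value and counts as a hit.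

The same saddle point can be quoted in other kinds of energy. With the vibrations at rest counted in, going from electronic energy to electronic energy with zero-point energy at B3LYP-D3(BJ)/def2-SVP in the gas phase raises the barrier, counted from the separated molecules, by 1.1 kcal/mol. The enthalpy of activation is the difference in heat content between the transition state and the reactants, thermal terms included. Here going from electronic energy to enthalpy at B3LYP-D3(BJ)/def2-SVP in the gas phase moves the barrier, counted from the separated molecules, by 0.5 kcal/mol, which counts as about the same. The next kind is the free energy, where one finds a barrier in free energy (harmonic, 1 atm) above the separated molecules at ωB97M-V/def2-TZVP//B3LYP-D3(BJ)/def2-SVP in the gas phase that comes to 32.8 kcal/mol. Treating the low modes after Grimme yields a barrier in free energy (low modes after Grimme, 1 atm) above the separated molecules at ωB97M-V/def2-TZVP//B3LYP-D3(BJ)/def2-SVP in the gas phase that comes to 33.3 kcal/mol.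

The level can be varied too: keeping the structures of the saddle point and of the minima on both sides as B3LYP-D3(BJ)/def2-SVP gave them, the barrier in electronic energy above the separated molecules in the gas phase is 12.6 kcal/mol at B3LYP-D3(BJ)/def2-SVP, 19.3 kcal/mol at B3LYP/6-31G(d), 21.0 kcal/mol at M06-2X/def2-TZVP, 21.2 kcal/mol at ωB97X-D/def2-TZVP and 18.8 kcal/mol at ωB97M-V/def2-TZVP. Against the level of the geometry, set against B3LYP-D3(BJ)/def2-SVP, ωB97X-D/def2-TZVP//B3LYP-D3(BJ)/def2-SVP raises the barrier, counted from the separated molecules, by 8.6 kcal/mol, both in electronic energy in the gas phase.

Last comes the standard state, and there the computed value is a barrier in free energy (low modes after Grimme, 1 M) above the separated molecules at ωB97M-V/def2-TZVP//B3LYP-D3(BJ)/def2-SVP in the gas phase that comes to 31.4 kcal/mol.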